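In the diene `[CH2:5]=[CH:4]/[CH:9]=[CH:2]/OC` a methoxy group sits on the terminal carbon C2, while the other terminus, C5, is an unsubstituted methylene end; C9 and C4 are the two inner carbons. In the alkene partner `[CH2:8]=[CH:3]C(N)=O` the primary amide group is attached to C3, and C8 is a bare methylene carbon. The labelled equation `CO/[CH:2]=[CH:9]/[CH:4]=[CH2:5].NC(=O)[CH:3]=[CH2:8]>>CO[C@@H:2]1[CH:9]=[CH:4][CH2:5][C@@H:3](C(N)=O)[CH2:8]1` tells how the two molecules are joined. C5-C3 forms and C2-C8 forms, so the carbon that bears the amide group is linked to the unsubstituted end of the diene, and the methoxy-bearing carbon is linked to the methylene carbon of the alkene. The remaining changes can be read from the drawing as well. C5-C4 drops to a single bond, C9-C2 drops to a single bond, C3-C8 drops to a single bond, and C4-C9 rises to a double bond. The product `CO[C@@H:2]1[CH:9]=[CH:4][CH2:5][C@@H:3](C(N)=O)[CH2:8]1` is a cyclohexene with two stereocentres, C2 and C3, which are separated in the ring by C8. At the saddle point the reacting atoms form a ring of six atoms, the diene is s-cis and the arrangement is exo. The saddle point and the minima on both sides were optimised at B3LYP-D3(BJ)/def2-SVP in the gas phase, and every further level enters as a single point on these structures. How high is the barrier at the level of the optimisation, and what does each of the further levels make of it? One convention comes before any energy: what follows is electronic energy at B3LYP-D3(BJ)/def2-SVP in the gas phase wherever nothing else is named, with each barrier counted from the separated molecules. For the approach of the two molecules to the saddle point the calculation yields a 12.3 kcal/mol barrier in electronic energy above the separated molecules at B3LYP-D3(BJ)/def2-SVP in the gas phase. The energy of the whole step appears as a reaction energy in electronic energy between the separate, relaxed molecules of the two sides at B3LYP-D3(BJ)/def2-SVP in the gas phase that comes to -40.7 kcal/mol. Keeping the name of the method and exchanging only the basis set leads to a 16.1 kcal/mol barrier in electronic energy above the separated molecules at B3LYP-D3(BJ)/def2-TZVP//B3LYP-D3(BJ)/def2-SVP in the gas phase. Set against the starting value, in electronic energy in the gas phase, the change from B3LYP-D3(BJ)/def2-SVP to B3LYP-D3(BJ)/def2-TZVP//B3LYP-D3(BJ)/def2-SVP raises the barrier, counted from the separated molecules, by 3.7 kcal/mol. For the step as a whole this level has a reaction energy in electronic energy between the separate, relaxed molecules of the two sides at B3LYP-D3(BJ)/def2-TZVP//B3LYP-D3(BJ)/def2-SVP in the gas phase that comes to -33.8 kcal/mol. The next level in the series returns a 15.8 kcal/mol barrier in electronic energy above the separated molecules at M06-2X/6-311+G(d,p)//B3LYP-D3(BJ)/def2-SVP in the gas phase. Here in electronic energy in the gas phase, the change from B3LYP-D3(BJ)/def2-SVP to M06-2X/6-311+G(d,p)//B3LYP-D3(BJ)/def2-SVP raises the barrier, counted from the separated molecules, by 3.4 kcal/mol. Its companion number is a reaction energy in electronic energy between the separate, relaxed molecules of the two sides at M06-2X/6-311+G(d,p)//B3LYP-D3(BJ)/def2-SVP in the gas phase that comes to -42.9 kcal/mol. The remaining level shares its basis set with the one just named, and the computed result is an 18.3 kcal/mol barrier in electronic energy above the separated molecules at ωB97X-D/6-311+G(d,p)//B3LYP-D3(BJ)/def2-SVP in the gas phase. The step itself comes with a reaction energy in electronic energy between the separate, relaxed molecules of the two sides at ωB97X-D/6-311+G(d,p)//B3LYP-D3(BJ)/def2-SVP in the gas phase that comes to -43.8 kcal/mol. As for the difference from the level of the optimisation, in electronic energy in the gas phase, the change from B3LYP-D3(BJ)/def2-SVP to ωB97X-D/6-311+G(d,p)//B3LYP-D3(BJ)/def2-SVP raises the barrier, counted from the separated molecules, by 6.0 kcal/mol.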